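`Brc1ccc([CH2:3][OH:5])cc1.C[CH:2]=[O:8]>>Brc1ccc([CH:3]=[O:5])cc1.C[CH2:2][OH:8]`

`C1CC1[CH2:3][OH:5].C[CH:2]=[O:8]>>C1CC1[CH:3]=[O:5].C[CH2:2][OH:8]`

The pair shown is made of two reactions of a single class: each time, from left to right as drawn, an uncatalysed transfer of two hydrogens from an alcohol to a carbonyl group.

The single change between the two structures is the group on C3: a 4-bromophenyl group in the 4-bromophenyl member, a cyclopropyl group in the cyclopropyl member. On the left-hand side of each reaction stand two molecules: an alcohol, whose C3 bears O5 and H3 and whose O5 bears H5, and acetaldehyde, with C2 as its carbonyl carbon and O8 as its carbonyl oxygen. On the right-hand side stand an aldehyde, with C3 as its carbonyl carbon and O5 as its carbonyl oxygen, and ethanol, whose C2 bears the former H3 and whose O8 bears the former H5. The bonds that differ are the same in both reactions. The right-hand side has H3-C2 and H5-O8, which the left-hand side lacks; H3-C3 and O5-H5 are gone. C3-O5 rises to a double bond, and C2-O8 drops to a single bond. On both sides the changed group is bonded directly to C3, an atom whose bonds change, and it has no bond to C2 or O8. In the 4-bromophenyl member the bromine stands on the ring carbon para to the carbon bonded to C3.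

Neither the kind of energy nor the medium changes: each number is an electronic reaction energy in the gas phase; at neither level is a structure relaxed again: reactants and products stand as optimised at B3LYP-D3(BJ)/def2-SVP; which member has the lower, that is the more negative, reaction energy is said only for differences above 1.0 kcal/mol; both reaction energies are defined alike: the difference between the separate, relaxed molecules of the two sides, with the left-hand side subtracted. The 4-bromophenyl member has a reaction energy of -3.2 kcal/mol at B3LYP-D3(BJ)/def2-SVP, the cyclopropyl member one of -2.5 kcal/mol; the two differ by 0.7 kcal/mol: too close to call. For the reaction energy at B3LYP-D3(BJ)/def2-TZVP the calculation returns -3.2 kcal/mol for the 4-bromophenyl member and -2.1 kcal/mol for the cyclopropyl member: a difference of 1.1 kcal/mol, and the 4-bromophenyl member lies lower. The difference, the cyclopropyl member's reaction energy less the 4-bromophenyl member's, is what a formal exchange would cost or give: the cyclopropyl member's reaction forwards together with the 4-bromophenyl member's backwards. Putting B3LYP-D3(BJ)/def2-TZVP in place of B3LYP-D3(BJ)/def2-SVP shifts the 4-bromophenyl member's reaction energy by 0.0 kcal/mol and the cyclopropyl member's by +0.4 kcal/mol; that takes the difference from +0.7 kcal/mol to +1.1 kcal/mol: a change of 0.4 kcal/mol. From 225 reactions of this class 249 pairs were formed and counted: 0.4 kcal/mol is the median size of a difference's change, 1.0 kcal/mol that of a reaction energy's shift; in eight pairs out of ten the change is 0.8 kcal/mol or less; 157 pairs can be ranked at B3LYP-D3(BJ)/def2-SVP, and at B3LYP-D3(BJ)/def2-TZVP the ranking is unchanged in 146, reversed in none and lost, as too close, in 11; the pairs counted for the class include this pair. On a further pair from this class, take the difference at B3LYP-D3(BJ)/def2-TZVP to be its value at B3LYP-D3(BJ)/def2-SVP: within 0.8 kcal/mol of that value eight times out of ten; the lower member stays the lower in 146 of 157 pairs that can be ranked; single reaction energies are shifted at least twice as much, 1.0 kcal/mol against 0.4 kcal/mol in the median; the 0.8 kcal/mol reflects how the differences scatter, not how accurate either level is. For this pair the rule is off by 0.4 kcal/mol, a miss within the 0.8 kcal/mol that covers eight pairs in ten; no ranking can be given at B3LYP-D3(BJ)/def2-SVP; at B3LYP-D3(BJ)/def2-TZVP the 4-bromophenyl member is the lower.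

How often such an estimate holds was counted on some computed cases of the class; for further cases it may hold less often.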